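On seeing the two structures, the forecaster thought of an acyl transfer coupled to an addition across the carbonyl group of the amide. The drawn reaction is `C[C:7](N)=[O:6].C[C:5](=O)[O:4]O>>C[C:5](=O)[O:6][C@:7](C)(N)[O:4]O`. The changes can be read off it: O4-C7 forms, C5-O6 forms, and C5-O4 breaks, while the oxygen-oxygen link of the peroxy group stays as drawn. The atoms C7, O6, C5 and O4 make up a ring of four atoms at the transition state.

How high should the climb be? The forecaster reasoned that a four-membered arrangement of reacting atoms would align its orbitals poorly. It reasoned further that the nitrogen lone pair of the amide should already donate into the carbonyl group, so that C7 would resist becoming tetrahedral. The forecaster concluded that the barrier should be high.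

Where along the path should the saddle point lie? The forecaster argued that giving up the stabilisation of the amide would cost energy, so that the product should lie above the separated reactants. It inferred that the transition state would look like the product and would therefore be late.

What of the two new bonds? The forecaster judged the acetyl carbon to be a good acceptor for the amide oxygen, and it thought the peroxy oxygen could leave that carbon readily. It expected the acyl transfer to be the more advanced event, so that the new bond at the acetyl carbon would be the shorter of the two forming bonds.

Now to the calculation, beginning with names: partner A is `C[C:7](N)=[O:6]`, which bears O6 and C7, and partner B is `C[C:5](=O)[O:4]O`, which bears O4 and C5. As for the course of the reaction, the path runs in one stage, and the saddle point carries a single imaginary frequency of 336i cm-1.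

The geometry comes next, starting at the amide carbon. The optimised saddle point has O4-C7 at 2.02 Å at the transition state. The forecast of 1.85 Å for O4-C7 is 0.17 Å shorter than the calculated value.

The other new bond joins the acetyl carbon to the amide oxygen. Here the structure shows C5-O6 at 1.55 Å. On this distance, the forecast of 1.75 Å for C5-O6 is 0.20 Å longer than the calculated value.

The bond being given up belongs to the same ring. The calculation places C5-O4 at 1.74 Å, to be set beside C5-O4 at 1.35 Å at the reactant end of the path.

What does each molecule pay to reach this shape? A convention is needed for the energies: what follows is electronic energy at M06-2X/def2-TZVP on geometries from B3LYP-D3(BJ)/def2-SVP in the gas phase wherever nothing else is named, with each barrier counted from the separated molecules. In the decomposition of the climb, the 12.9 kcal/mol of electronic energy to distort partner A, the 49.5 kcal/mol of electronic energy to distort partner B and the electronic interaction energy of -31.9 kcal/mol between them add up to the barrier of 30.5 kcal/mol in electronic energy above the separated molecules at B3LYP-D3(BJ)/def2-SVP in the gas phase.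

With the geometries kept fixed, the height can be asked of several methods. Computed that way, keeping the structures of the saddle point and of the minima on both sides as B3LYP-D3(BJ)/def2-SVP gave them, the barrier in electronic energy above the separated molecules in the gas phase is 30.5 kcal/mol at B3LYP-D3(BJ)/def2-SVP, 34.8 kcal/mol at ωB97M-V/def2-TZVP and 36.1 kcal/mol at M06-2X/def2-TZVP. The blind forecast of 41.0 kcal/mol for the barrier in electronic energy above the separated molecules at M06-2X/def2-TZVP//B3LYP-D3(BJ)/def2-SVP in the gas phase lies 4.9 kcal/mol over the calculated value.

There remains the question of how far the bonds have come at the saddle point. In what follows, bond orders are Wiberg bond orders in the IAO basis and charges are IAO charges, at B3LYP-D3(BJ)/def2-SVP. For the link between peroxy oxygen and amide carbon, O4-C7 has made 29% of its change in bond order at the transition state. For the link between acetyl carbon and amide oxygen, C5-O6 has made 60% of its change in bond order, and for the departing bond, C5-O4 has made 52% of its change in bond order. Over the whole set, the three forming and breaking bonds have made 47% of their change in bond order on average. As to the place of the saddle point on the path, the blind forecast that the transition state would be late does not hold: the transition state is central.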